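`[H]/N=[CH:2]\CC(=O)[CH:6]1[N:9]=[N:5]1`

A: C2 carries H2 and a double bond to an imine nitrogen. Next to C2 stands a methylene group, which leads to a ketone carbon, and that ketone carbon bears C6.

B: And what is on C6?

A: The reactant holds a three-membered ring of one carbon and two nitrogens, with a nitrogen-nitrogen double bond. Its carbon is C6, and its nitrogens are N9 and N5. The reaction as drawn is `[H]/N=[CH:2]\CC(=O)[CH:6]1[N:9]=[N:5]1>>[H]/N=[C:2]1\CC(=O)[CH:6]=[N:5][NH:9]1`.

B: What does the product hold?

A: It holds a six-membered ring. N9-H2 and N9-C2 form, while C2-H2 and N9-C6 break. N9-N5 drops to a single bond and C6-N5 rises to a double bond.

B: What would one expect from these structures alone?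

A: The forecaster reasoned that the ring opening would be the driving part. It expected N9-C6 to lengthen at the outset, with N9 swinging toward C2. It reasoned that the shift of H2 would make sense only once N9 stood close to C2. It thought that C2-H2 would have to stretch before N9-H2 could form, so C2-H2 should change earlier than N9-H2. It concluded that the path would run in two stages through one barrier. It judged that the transition state would sit roughly midway, since ring opening and ring closure would mark it. It assumed that breaking a carbon-nitrogen bond while closing a ring and then forcing the hydrogen shift would be costly.

B: On what footing do the energies stand?

A: The level is B3LYP-D3(BJ)/def2-SVP in the gas phase and the energies are given in electronic energy, unless something else is named; a barrier is counted from the minimum at the reactant end of the path. By bond order is meant the Wiberg bond order in the IAO basis. Now watch N9-C6 and N9-H2: at 3% of the stretch of the path in which the bonds change the electronic energy at B3LYP-D3(BJ)/def2-SVP in the gas phase is 28.8 kcal/mol above the minimum at the reactant end of the path, with N9-H2 at 2.07 Å (bond order 0.01), N9-C2 at 2.38 Å (0.04), C2-H2 at 1.10 Å (0.91), N9-C6 at 1.69 Å (0.79).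

B: Where does the transition state lie?

A: The transition state comes at 50% of the stretch of the path in which the bonds change. The blind forecast that the transition state would be central holds: judged by how far the bond changes have come at the transition state, 55% on average (under 40% early, over 60% late), the transition state is central; the per cent of the stretch says where it lies on the way, which is another measure.

B: How high does the path climb?

A: The saddle point comes out with an 89.5 kcal/mol barrier in electronic energy above the minimum at the reactant end of the path at ωB97M-V/def2-TZVP//B3LYP-D3(BJ)/def2-SVP in the gas phase. The path itself carries an 80.9 kcal/mol barrier in electronic energy above the minimum at the reactant end of the path at B3LYP-D3(BJ)/def2-SVP in the gas phase. The blind forecast of 42.0 kcal/mol for the barrier in electronic energy above the minimum at the reactant end of the path at B3LYP-D3(BJ)/def2-SVP in the gas phase lies 38.9 kcal/mol under the calculated value.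

B: Do the bonds change together or one after the other?

A: Along the path N9-C2 lags behind N9-C6. N9-C6 reaches half of its change at 39% of the stretch of the path in which the bonds change, and N9-C2 reaches half of its change at 69% of that stretch. The blind forecast that the path would run in two stages does not hold: along the path the bonds change in one stage.

B: And the two bonds to H2?

A: C2-H2 reaches half of its change at 49% of the stretch of the path in which the bonds change, and N9-H2 reaches half of its change at 49% of that stretch. Both are ahead of N9-C2, so the blind forecast that the hydrogen shift would follow the ring closure does not hold. As for the sequence at H2, the blind forecast that C2-H2 would change before N9-H2 along the path stays open: the calculation does not settle it.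

B: Where do N9-C2 and N9-C6 stand at the close of the stretch?

A: At 100% of the stretch of the path in which the bonds change the electronic energy at B3LYP-D3(BJ)/def2-SVP in the gas phase is 4.0 kcal/mol above the minimum at the reactant end of the path, with N9-H2 at 1.01 Å (bond order 0.91), N9-C2 at 1.79 Å (0.79), C2-H2 at 2.23 Å (0.00), N9-C6 at 2.21 Å (0.10). The point at 100% of that stretch is not the path's end: its energy stands 49.5 kcal/mol above the minimum at the product end of the path. The calculation gives a reaction energy of -45.5 kcal/mol in electronic energy between the minima at the two ends of the path at B3LYP-D3(BJ)/def2-SVP in the gas phase. With the geometries unchanged, a better level, ωB97M-V/def2-TZVP, gives this step a reaction energy of -38.2 kcal/mol.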